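`[CH:8]#[N+:1][S-:3].C[C:9](C)=[CH:7]c1ncco1`

Start with what you can read off the drawings. You have an alkene, `C[C:9](C)=[CH:7]c1ncco1`, in which C7 carries an oxazole ring and one hydrogen while C9 carries two methyl groups. Facing it stands a chain of three reacting atoms, C8, N1 and S3, with a positive charge drawn on N1 and a negative charge on S3. What differs between the two reactions? One group, the one on C8: a hydrogen in `[CH:8]#[N+:1][S-:3]`, a cyanomethyl group in `N#CC[C:8]#[N+:1][S-:3]`. Which bonds have to change? C8 bonds to C7, S3 bonds to C9, C8-N1 drops to a double bond, and C7-C9 drops to a single bond. The product of the hydrogen member, `CC1(C)SN=C[C@@H]1c1ncco1`, has a five-membered ring. The varied group therefore stands on an atom that gains a bond.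

What would you say from the structures alone? The forecaster reasoned that the cyano group would help the reaction a little through a weak pull on the three reacting atoms. It judged that pull to be small behind the methylene. It thought the group beside the forming bond at C8 would hinder the approach to C7. It concluded that this hindrance would outweigh the electronic help. The forecaster expected the hydrogen member to have the lower barrier and put a figure on the gap.

The level is ωB97M-V/def2-TZVP//B3LYP-D3(BJ)/def2-SVP in the gas phase and the energies are given in electronic energy, unless something else is named; a barrier is counted from the separated molecules. The blind forecast that the hydrogen member would have the lower barrier does not hold: the barrier in electronic energy above the separated molecules at ωB97M-V/def2-TZVP//B3LYP-D3(BJ)/def2-SVP in the gas phase for the hydrogen member, 11.1 kcal/mol, is higher than that for the cyanomethyl member, 6.7 kcal/mol. On the size of the gap, the blind forecast of 2.0 kcal/mol for the gap by which the hydrogen member would lie below the other, both barriers taken in electronic energy above the separated molecules at ωB97M-V/def2-TZVP//B3LYP-D3(BJ)/def2-SVP in the gas phase, came out 6.4 kcal/mol too large. Read from one member to the other, the barrier in electronic energy above the separated molecules at ωB97M-V/def2-TZVP//B3LYP-D3(BJ)/def2-SVP in the gas phase of the cyanomethyl member lies 4.4 kcal/mol below that of the hydrogen member. Beside these stands a second pair of barriers: the barrier in electronic energy above the separated molecules at B3LYP-D3(BJ)/def2-SVP in the gas phase for the hydrogen member, 7.1 kcal/mol, is higher than that for the cyanomethyl member, 2.0 kcal/mol.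

Now go to the transition states. Bond orders are Wiberg bond orders in the IAO basis, at B3LYP-D3(BJ)/def2-SVP. Where on the path do they stand? The transition state is early in both members. Within each member, how do the two new bonds compare? C8-C7 and S3-C9 are about equally far along at the transition state of the hydrogen member, and at the transition state of the cyanomethyl member, S3-C9 and C8-C7 are about equally far along. Across the pair, the two members are about the same in the share of its change in bond order that C8-C7 has made and the share of its change in bond order that S3-C9 has made, all at the transition state.

Those are shares of bond order. Now take the distances, one bond at a time. The cyanomethyl group stands on C8. The next bond to ask about is C8-C7. C8-C7 at the transition state of the cyanomethyl member, 2.24 Å, is longer than that bond at the transition state of the hydrogen member, 2.20 Å. Then go to the other end of the forming ring, where S3 meets C9. S3-C9 at the transition state of the cyanomethyl member, 2.67 Å, is shorter than that bond at the transition state of the hydrogen member, 2.77 Å.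

Where does the step end? The reaction energy in electronic energy between the separate, relaxed molecules of the two sides at ωB97M-V/def2-TZVP//B3LYP-D3(BJ)/def2-SVP in the gas phase for the cyanomethyl member, -56.6 kcal/mol, is lower than that for the hydrogen member, -49.1 kcal/mol.

Does the barrier go with the S3-C9 distance at the transition state in this pair?

In this pair the lower barrier in electronic energy above the separated molecules at ωB97M-V/def2-TZVP//B3LYP-D3(BJ)/def2-SVP in the gas phase goes with the shorter S3-C9 distance at the transition state.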